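`COC(=O)[C:3]#[N+:9][O-:6].c1coc([C:4]#[N:1])n1`

Student: Which bonds change as this ring closes, and what does the step cost?

Tutor: Start with the ring of five atoms in which the bonds change: C3, N9 and O6 on one side, C4 and N1 on the other. The step as drawn is `COC(=O)[C:3]#[N+:9][O-:6].c1coc([C:4]#[N:1])n1>>COC(=O)[c:3]1[n:9][o:6][c:4](-c2ncco2)[n:1]1`. As drawn, from left to right, this step is a 1,3-dipolar cycloaddition of a nitrile oxide to a cyano group. Partner A is `COC(=O)[C:3]#[N+:9][O-:6]`, which bears C3, O6 and N9, and partner B is `[N:1]#[C:4]c1ncco1`, which bears N1 and C4.

Now read the drawing. Two bonds form, C3-N1 and O6-C4, and they join C3 and O6 of partner A to the cyano group of partner B. C3 carries the ester group and C4 carries the ring of partner B, while N9, O6 and N1 carry no group at all. The formal charges on N9 and O6 are gone in the product.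

That leaves some open questions. How long are the new bonds at the saddle point? How far has each one come, and do the two grow in step? Where does that point lie between the two ends of the path?

The optimised saddle point has a single imaginary frequency of 403i cm-1 and lengths of 1.97 Å for C3-N1 and 2.37 Å for O6-C4 at the transition state. At the other end stand C3-N1 measuring 1.37 Å at the product end of the path and O6-C4 measuring 1.35 Å. For the progress of the bonds, by bond order is meant the Wiberg bond order in the IAO basis, by charge the IAO charge, at B3LYP-D3(BJ)/def2-SVP. The new bonds show a C3-N1 bond order of 0.35 at the transition state and an O6-C4 bond order of 0.16. The bonds already present in the partners show an N9-O6 bond order of 1.44, a C3-N9 bond order of 2.03 and an N1-C4 bond order of 2.58. On average the two forming bonds stand at 21% of their change in bond order, and this is an early transition state. Along the path O6-C4 lags behind C3-N1. The path runs in one stage, with a synchronicity of 0.68 at the transition state.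

Does either partner hand electrons to the other? Partner A has taken up 0.03 e of charge at the transition state, and partner B has given up 0.03 e of charge at the transition state. For the frontier orbitals, the gap from the HOMO of partner A to the LUMO of partner B at B3LYP-D3(BJ)/def2-SVP, 5.7 eV, and the gap from the HOMO of partner B to the LUMO of partner A at B3LYP-D3(BJ)/def2-SVP, 5.8 eV, are about the same.

What does it cost to bend each partner into shape? The setting, unless another is named: electronic energy, ωB97M-V/def2-TZVP//B3LYP-D3(BJ)/def2-SVP, the gas phase, with a barrier measured from the complex of the two partners. The electronic distortion energy of partner B at B3LYP-D3(BJ)/def2-SVP in the gas phase, 2.0 kcal/mol, is smaller than that of partner A, 19.4 kcal/mol. The bent partners then meet with an electronic interaction energy of -10.5 kcal/mol between the two distorted partners at the transition state at B3LYP-D3(BJ)/def2-SVP in the gas phase.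

How high is the climb? The calculation gives a barrier of 20.7 kcal/mol in electronic energy above the complex of the two partners at ωB97M-V/def2-TZVP//B3LYP-D3(BJ)/def2-SVP in the gas phase. And where does the step end? It ends at a reaction energy of -54.0 kcal/mol in electronic energy between the minima at the two ends of the path at ωB97M-V/def2-TZVP//B3LYP-D3(BJ)/def2-SVP in the gas phase.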